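`C[C:2](O)([CH:5]=O)[CH:1](C)C`

The ring of atoms in which the bonds change, at the saddle point, has four members: C1, C2, C5 and H1. What do the structures around these atoms look like? The reaction as drawn is `C[C:2](O)([CH:5]=O)[CH:1](C)C>>C[C:2](O)=[C:1](C)C.O=[CH2:5]`. In this step, as in every member of its class, a carbon-hydrogen bond forms, a carbon-carbon bond breaks, a carbon-hydrogen bond breaks and a carbon-carbon single bond becomes a double bond; the members are steps that start from one molecule, all from two public data sets and recomputed here. Membership goes by the changing bonds and by which of them share an atom, not by what else the molecule bears; the largest member has 10 non-hydrogen atoms.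

What is the starting molecule? It is a branched aldehyde of six carbons, `C[CH:1](C)[C:2](C)(O)[CH:5]=O`. C2 bears a methyl group, a hydroxyl group, the aldehyde carbon C5 and C1, and it has no hydrogen. C1 bears two methyl groups and H1, its one hydrogen. C5 bears the aldehyde oxygen and one hydrogen.

Which bonds change between the named atoms? C1-H1 breaks and C5-H1 forms, which takes H1 from C1 to C5. C2-C5 breaks, and this parts the one molecule into two. C2-C1 rises to a double bond.

What is new in the two products? The enol `C[C:1](C)=[C:2](C)O` has the C2-C1 double bond, with the hydroxyl group on C2. Formaldehyde, `[CH2:5]=O`, has the aldehyde carbon C5 with the former H1 as its second hydrogen.

In this class one molecule passes through the saddle point; its barriers here are measured from the minimum at the reactant end of the path, at B3LYP-D3(BJ)/def2-SVP, gas phase, on that level's own geometries and harmonic frequencies. Zero-point energy is what a molecule's vibrations keep at absolute zero; a barrier takes in its change from starting point to saddle point. This step has an electronic barrier of 63.9 kcal/mol; with zero-point energy it stands at 60.5 kcal/mol: a correction of -3.4 kcal/mol. Among 270 steps of this class the correction runs from -5.7 kcal/mol to -2.9 kcal/mol in four cases of five, with -3.7 kcal/mol as its median; the step told here lies inside that range. With 3.7 kcal/mol taken off, the electronic barrier met the barrier with zero-point energy within 2.0 kcal/mol in at least four of five counted steps; the same serves for a further step of the class. 63.9 kcal/mol less 3.7 kcal/mol leaves 60.2 kcal/mol; computed: 60.5 kcal/mol; the gap, 0.3 kcal/mol, lies inside the margin.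

How often such an estimate holds was counted on some computed cases of the class; for further cases it may hold less often.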